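The forecaster saw an acetyl group walking along a carbon chain, and it pictured the carbonyl carbon bridging the two ends of a three-carbon unit while it moves. The starting material is `C=C(/C=C(/N)O)C(C)=O` and the product is `C=C=C[C@](N)(O)C(C)=O`. With the labels on, the step is `C=[C:1]([C:5](C)=O)/[CH:7]=[C:2](/N)O>>C=[C:1]=[CH:7][C@:2](N)(O)[C:5](C)=O`. As drawn, C5 is the carbonyl carbon of the acetyl group and it sits on C1. C2 carries the amino group and the hydroxy group, and C7 lies between C1 and C2. The C5-C1 bond breaks and the C2-C5 bond forms. C1-C7 rises to a double bond, and C2-C7 drops to a single bond. C1 ends up as the middle carbon of an allene, and C2 ends up with four single bonds.

The forecaster mistakenly reasoned that the amino and hydroxy groups would make C2 a nucleophilic carbon, when these donors in fact make the far carbon of that double bond, C7, the nucleophilic one. It thought that the carbonyl carbon would act as the electrophilic partner, so that the supposedly nucleophilic C2 could be pictured as attacking C5 while the acetyl group lets go of C1. The forecaster argued that this push and pull should spread charge over the bridged arrangement and should bring the barrier below that of a plain hydrocarbon shift of the same kind. The forecaster also reasoned that the starting material would be conjugated from end to end and that the product would give that up for a cumulated allene and a saturated carbon. The step was therefore expected to cost energy. From that cost the forecaster inferred that the transition state should lie toward the product side. The new bond was expected to be already fairly short there, and the old bond was expected to be somewhat longer but still holding on.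

Now to the calculation, starting with the geometry. At the saddle point the reacting atoms C1, C7, C2 and C5 make up a ring of four atoms, and the path runs in one stage. For the bond being made, the optimised structure has a C2-C5 distance of 1.82 Å at the transition state, against a C2-C5 distance of 1.56 Å at the product end of the path. On this distance, the blind forecast of 2.08 Å for C2-C5 at the transition state came out 0.26 Å too long. The bond being given up starts with a C5-C1 distance of 1.50 Å at the reactant end of the path, and the saddle point shows a C5-C1 distance of 1.87 Å at the transition state. The forecast of 2.20 Å for C5-C1 came out 0.33 Å too long.

Distances are one way to judge where the acetyl group stands; bond orders are another. A word on terms: by bond order is meant the Wiberg bond order in the IAO basis, by charge the IAO charge, at B3LYP-D3(BJ)/def2-SVP. Around the ring the calculation finds C2-C5 with a bond order of 0.54 at the transition state and C5-C1 with a bond order of 0.50. The two chain bonds come out as C1-C7 with a bond order of 1.35 and C2-C7 with a bond order of 1.07. Counted as progress, the two forming and breaking bonds have made 56% of their change in bond order on average. As to where the saddle point lies along the path, the blind forecast that the transition state would be late does not hold: this is a central transition state.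

What remains is the price. The convention for energies comes here: unless something else is named, an energy here is an electronic energy at ωB97M-V/def2-TZVP on geometries from B3LYP-D3(BJ)/def2-SVP in the gas phase, and a barrier is counted from the minimum at the reactant end of the path. Between the two ends, the computed path has a reaction energy of 24.5 kcal/mol in electronic energy between the minima at the two ends of the path at ωB97M-V/def2-TZVP//B3LYP-D3(BJ)/def2-SVP in the gas phase. The climb to the four-membered saddle point comes out as an 89.5 kcal/mol barrier in electronic energy above the minimum at the reactant end of the path at ωB97M-V/def2-TZVP//B3LYP-D3(BJ)/def2-SVP in the gas phase. For that height, the blind forecast of 33.0 kcal/mol for the barrier in electronic energy above the minimum at the reactant end of the path at ωB97M-V/def2-TZVP//B3LYP-D3(BJ)/def2-SVP in the gas phase came out 56.5 kcal/mol too low.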